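Question: what does this step join, and which bonds are new and which are gone on its product side?

In `C[c:7]1o[c:6](C)[cH:2][cH:3]1.COC[C:8](C)=[S:4]>>COC[C@@:8]1(C)[C@@:7]2(C)O[C@:6](C)([CH:2]=[CH:3]2)[S:4]1`, a methyl group sits on C7 and another on C6, the two carbons flanking the oxygen of the furan ring on the left; C2 and C3, the ring carbons between them, each carry one hydrogen; and on the right, C8 bears a methyl group and a methoxymethyl group and is double-bonded to S4.

As drawn, from left to right, this step is a hetero-Diels-Alder reaction of a diene with a thiocarbonyl compound.

The furan is the diene, with C7 and C6 as its two ends, and the right-hand molecule brings the carbon-sulfur double bond C8-S4. The product is a single molecule with two new bonds: C7-C8 forms between a methyl-bearing ring carbon and the thiocarbonyl carbon, and C6-S4 forms between the other methyl-bearing ring carbon and sulfur. C8-S4 drops to a single bond. C7-C3 and C2-C6, drawn double in the furan, each drop to a single bond, and C3-C2 rises to a double bond. A six-membered ring runs through C7, C8, S4, C6, C2 and C3, and the furan oxygen bridges C7 and C6.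

One set of geometries, optimised at B3LYP-D3(BJ)/def2-SVP, serves both levels; electronic energies in the gas phase are used throughout; reaction energies are differences between the separate, relaxed molecules of the two sides. This step's reaction energy reads 1.7 kcal/mol at B3LYP/def2-SVP and -10.3 kcal/mol at B3LYP-D3(BJ)/def2-SVP: a shift of -12.0 kcal/mol; so the reaction energy changes sign with the level. For this class (160 counted steps), shifts run from -14.2 kcal/mol to -7.9 kcal/mol in eight cases of ten, with a median of -11.5 kcal/mol; among those counted, this step lies inside that span. As to a further step of the class, the reaction energy at B3LYP-D3(BJ)/def2-SVP is estimated as the one at B3LYP/def2-SVP less 11.5 kcal/mol, allowing 3.6 kcal/mol, as far as that span reaches from the median; the margin tells how well the one level can stand in for the other in this class, not how accurate either is. This step by the rule: 1.7 kcal/mol less 11.5 kcal/mol comes to -9.8 kcal/mol; at B3LYP-D3(BJ)/def2-SVP the calculation gives -10.3 kcal/mol; the two values lie 0.5 kcal/mol apart, inside the margin; the rule aside, 12.0 kcal/mol separates the value at B3LYP/def2-SVP from the value at B3LYP-D3(BJ)/def2-SVP.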